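Student: If a paper quotes a barrier for this fragmentation, how far does that number depend on the level at which it was obtained?

Tutor: Let us read the step off the structures before any energy comes in. The reactant is `C/[C-:8]=[NH+:9]/[CH:2](O)[CH:6](C)C`. C8 carries a methyl group and a formal negative charge, and it is doubly bonded to N9, which carries one hydrogen and the formal positive charge. N9 is attached to C2, a carbon that bears a hydroxyl group and one hydrogen. Next to C2 stands C6, with two methyl groups and the hydrogen H6. The products are `[H]/[N:9]=[CH:8]\C` and `C[C:6](C)=[CH:2]O`. In the imine, the former H6 sits on C8; in the enol, C6 and C2 share a double bond and the nitrogen is gone from C2. So the new bond is C8-H6, which forms. C6-H6 breaks, and C2-N9 breaks. C6-C2 rises to a double bond. One molecule becomes two in the same step.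

The saddle point and the minima on both sides of it were optimised at B3LYP-D3(BJ)/def2-SVP; the other two levels are single points on those geometries. Two questions are open. What does going from the geometry's own level to each of the others do to the barrier? And how high is the barrier at each of them?

A convention comes before the energies: what follows is electronic energy at B3LYP-D3(BJ)/def2-SVP in the gas phase wherever nothing else is named, with each barrier counted from the minimum at the reactant end of the path.

Take the shifts in turn. In electronic energy in the gas phase, the change from B3LYP-D3(BJ)/def2-SVP to M06-2X/def2-TZVP//B3LYP-D3(BJ)/def2-SVP raises the barrier, counted from the minimum at the reactant end of the path, by 6.5 kcal/mol. For the remaining level, in electronic energy in the gas phase, the change from B3LYP-D3(BJ)/def2-SVP to ωB97M-V/def2-TZVP//B3LYP-D3(BJ)/def2-SVP raises the barrier, counted from the minimum at the reactant end of the path, by 6.7 kcal/mol.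

Now the heights themselves, in the same order of levels: on the geometries optimised at B3LYP-D3(BJ)/def2-SVP, the saddle point's and those of the minima on both sides, the barrier in electronic energy above the minimum at the reactant end of the path in the gas phase comes to 32.7 kcal/mol at B3LYP-D3(BJ)/def2-SVP, 39.2 kcal/mol at M06-2X/def2-TZVP and 39.4 kcal/mol at ωB97M-V/def2-TZVP.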